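`C[CH:4]1CNC(=O)[CH:9]1[C-:8]=[NH2+:5]`

Student: how high is the barrier when the ring carbon C4 changes places in `CC1CNC(=O)C1[C-]=[NH2+]`, and what does the saddle point look like?

Let us begin with what a forecaster could see, and what not. It had the two drawn structures, the reactant `C[CH:4]1CNC(=O)[CH:9]1[C-:8]=[NH2+:5]` and the product `C[CH:4]1CNC(=O)[CH:9]=[C:8]1[NH2:5]`, and the list of the bonds that change. It had no number of any calculation. From the drawings anyone can read this much. In the reactant C4 is a ring carbon that bears a methyl group and is bonded to C9. C9 carries C8 outside the five-membered ring, and C8 has a formal negative charge next to the positively charged N5. In the product C4-C9 is lost and C4-C8 is a new bond, so C8 now belongs to a six-membered ring. The formal charges are gone there.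

Now the reasoning. The forecaster pictured C8 as a carbene-like carbon, with a lone pair and an empty orbital fed by the nitrogen next to it. It reasoned that this support from nitrogen would leave the empty orbital a weak acceptor, so that the shift of a secondary carbon should need a real push. That was the ground on which a barrier was guessed. For the geometry the forecaster pictured a three-centre bridge, in which C4 would sit over the two carbons it moves between. It argued that a secondary migrating carbon and a weak acceptor orbital should make the bridge fairly symmetric, with the forming bond expected to be somewhat longer than the breaking one. The forecaster judged that such a transition state would be central, although it expected the product to be strongly stabilised.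

The RGD1 data set reports no path followed from this saddle point at a DFT level; it assigned the saddle point to this reaction with a trained classifier. The saddle point and the energies are the set's: electronic energies at B3LYP-D3/TZVP in the gas phase, each side as the set optimised it. Ours, at B3LYP-D3(BJ)/def2-SVP on the set's geometries, are the bond orders (Wiberg, IAO basis) and the IAO charges.

Take the geometry of the bridge before anything else. The reacting atoms form a ring of three atoms at the saddle point, and the optimised structure has C4-C8 at 1.97 Å at the transition state. On this forming bond: the forecast of 2.05 Å for C4-C8 came out 0.08 Å too long, which counts as a hit. Its partner is the breaking bond, which the same structure shows as C4-C9 at 2.02 Å. The forecast of 1.90 Å for C4-C9 came out 0.12 Å too short, which counts as a hit.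

Next, how far have the two bonds changed in that one picture? In terms of bond order, C4-C8 has made 42% of its change in bond order, and C4-C9 has made 53% of its change in bond order. Put into one figure, on average the two forming and breaking bonds stand at 48% of their change in bond order. As for the position of the saddle point, the blind forecast that the transition state would be central holds: the saddle point is central.

The energies remain. Between reactant and product the calculation finds a reaction energy of -40.3 kcal/mol. For the back reaction there is a reverse barrier above the product that comes to 80.7 kcal/mol. And your first question is answered by a barrier of 40.4 kcal/mol above the reactant. Set beside that number, the blind forecast of 22.0 kcal/mol for the barrier came out 18.4 kcal/mol too low.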